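`FC(F)(F)[C:8]#[N+:5][O-:3].COC(=O)[C:1](CO)=[CH2:6]`

Let us start with the bonds on the board. C8-C1 forms and O3-C6 forms. Those are the two new bonds, and they join `FC(F)(F)[C:8]#[N+:5][O-:3]` to `COC(=O)[C:1](CO)=[CH2:6]`. C8 carries the trifluoromethyl group. C1 carries the ester group and the hydroxymethyl group, and C6 is the methylene end. In the drawn structures C8-N5 drops to a double bond and C1-C6 drops to a single bond. What we get is `COC(=O)[C@@:1]1(CO)[C:8](C(F)(F)F)=[N:5][O:3][CH2:6]1`. At the saddle point the reacting atoms form a ring of five atoms, with the ester carbonyl group s-trans to the reacting C1-C6 double bond.

Now somebody asks us for the barrier. Which barrier do we mean? How high is it in each kind of energy, and what does each level make of the same geometries? We fix a convention before we write anything down: energies are given in electronic energy at ωB97M-V/def2-TZVP//B3LYP-D3(BJ)/def2-SVP in the gas phase, unless something else is named, and a barrier is counted from the separated molecules.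

For the bare climb the calculation gives a barrier of 11.0 kcal/mol in electronic energy above the separated molecules at ωB97M-V/def2-TZVP//B3LYP-D3(BJ)/def2-SVP in the gas phase. We go down the ladder of energy kinds one rung at a time. With the vibrational ground state included we have a barrier of 11.7 kcal/mol in electronic energy with zero-point energy above the separated molecules at ωB97M-V/def2-TZVP//B3LYP-D3(BJ)/def2-SVP in the gas phase. The thermal terms come next, and we write a barrier of 11.3 kcal/mol in enthalpy above the separated molecules at ωB97M-V/def2-TZVP//B3LYP-D3(BJ)/def2-SVP in the gas phase.

The free energy of activation is the free energy of the saddle point counted from the free energy of the starting state that we chose. Here the computed value is a barrier of 25.5 kcal/mol in free energy (harmonic, 1 atm) above the separated molecules at ωB97M-V/def2-TZVP//B3LYP-D3(BJ)/def2-SVP in the gas phase. As a step on its own, going from electronic energy to free energy (harmonic, 1 atm) at B3LYP-D3(BJ)/def2-SVP in the gas phase raises the barrier, counted from the separated molecules, by 14.5 kcal/mol. Treating the low modes in the other way, we find a barrier of 25.9 kcal/mol in free energy (low modes after Grimme, 1 atm) above the separated molecules at ωB97M-V/def2-TZVP//B3LYP-D3(BJ)/def2-SVP in the gas phase. Changing the standard state as well leaves us with a barrier of 24.0 kcal/mol in free energy (low modes after Grimme, 1 M) above the separated molecules at ωB97M-V/def2-TZVP//B3LYP-D3(BJ)/def2-SVP in the gas phase.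

Now we keep to one kind of energy and change the level. On the geometries optimised at B3LYP-D3(BJ)/def2-SVP, the saddle point's and those of the minima on both sides, the barrier in electronic energy above the separated molecules in the gas phase comes to 5.8 kcal/mol at B3LYP-D3(BJ)/def2-SVP, 12.3 kcal/mol at B3LYP/6-31G(d), 9.2 kcal/mol at M06-2X/6-31G(d), 10.2 kcal/mol at PBE0-D3(BJ)/def2-TZVP and 11.0 kcal/mol at ωB97M-V/def2-TZVP. We can also write these as differences against the level of the geometry. Set against B3LYP-D3(BJ)/def2-SVP, B3LYP/6-31G(d)//B3LYP-D3(BJ)/def2-SVP raises the barrier, counted from the separated molecules, by 6.5 kcal/mol, both in electronic energy in the gas phase. Set against B3LYP-D3(BJ)/def2-SVP, M06-2X/6-31G(d)//B3LYP-D3(BJ)/def2-SVP raises the barrier, counted from the separated molecules, by 3.4 kcal/mol, both in electronic energy in the gas phase. Set against B3LYP-D3(BJ)/def2-SVP, PBE0-D3(BJ)/def2-TZVP//B3LYP-D3(BJ)/def2-SVP raises the barrier, counted from the separated molecules, by 4.4 kcal/mol, both in electronic energy in the gas phase.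

The medium is the remaining column on our board. Going from the gas phase to a conductor-like polarizable continuum model of toluene at B3LYP-D3(BJ)/def2-SVP, in electronic energy, moves the barrier, counted from the separated molecules, by 0.7 kcal/mol, which counts as about the same. With the other model of the same solvent, going from the gas phase to the SMD (solvation model based on density) continuum model of toluene at B3LYP-D3(BJ)/def2-SVP, in electronic energy, raises the barrier, counted from the separated molecules, by 1.2 kcal/mol. For the nitrile solvent, going from the gas phase to a conductor-like polarizable continuum model of acetonitrile at B3LYP-D3(BJ)/def2-SVP, in electronic energy, raises the barrier, counted from the separated molecules, by 1.4 kcal/mol.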